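The first thought of a forecaster who sees only the structures would go to the two unsaturated ends of one chain. We write the step on the board: `COC/[CH:4]=[CH:3]/[CH:5]=[CH:1]/COC[CH:7]=[CH2:9]>>COC[C@H:4]1[CH2:9][C@@H:7]2COC[C@H:1]2[CH:5]=[CH:3]1`. As drawn, from left to right, this step is an intramolecular Diels-Alder reaction.

Let us read the drawing slowly. C4, C3, C5 and C1 make a conjugated run, with double bonds between C4 and C3 and between C5 and C1. C4 carries a methoxymethyl group. C1 carries the tether: a methylene, an ether oxygen and a second methylene, and that tether ends at C7. C7 and C9 are the vinyl group at the far end of the chain, with C9 as its terminal methylene. Two bonds form, C1-C7 and C4-C9. In the same step C5-C3 rises to a double bond, while C1-C5, C3-C4 and C7-C9 each drop to a single bond. The product as drawn holds a six-membered carbon ring fused to a five-membered ring that contains the oxygen. We follow the trans path of this step: at the saddle point the two rings meet at a reacting carbon-carbon bond, and the ring fusion is trans.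

What should somebody make of this with no computer at hand? The forecaster reasoned that neither unsaturated unit carries an activating group. It expected a weak electronic drive and the barrier of a thermal reaction with little polarisation. It reasoned that the short tether should cost energy on the trans path. A number for the climb would rest on those two considerations. On the new bonds the forecast would be specific. The forecaster reasoned that C1-C7 joins two substituted carbons and is constrained by the tether, so it should be the longer of the pair. The forecaster expected C4-C9 to be the shorter one because it reaches the unhindered terminal methylene carbon C9. The forecaster concluded that both distances should be typical of a reaction in progress. It concluded that the saddle point should sit at a central position on the path, with a moderate degree of bond formation in both new bonds.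

Now we turn to the computed path. The path has a single stage, and its saddle point has a single imaginary frequency of 453i cm-1.

We begin at the tether end of the molecule. The optimised structure has a C1-C7 distance of 2.18 Å at the transition state. The forecast of 2.32 Å for C1-C7 was 0.14 Å too long, which counts as a hit. At the other end of the new ring, the same structure shows a C4-C9 distance of 2.31 Å. The forecast of 2.12 Å for C4-C9 was 0.19 Å too short. Side by side on the board, C4-C9 at the transition state, 2.31 Å, is longer than C1-C7, 2.18 Å. The forecast that C1-C7 would be the longer of the pair does not hold. A reference for these distances sits at the far end of the path, where the product has a C1-C7 distance of 1.53 Å at the product end of the path and a C4-C9 distance of 1.55 Å.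

Distances need a companion measure, and we take the bond order. Charges are IAO charges and bond orders are Wiberg bond orders in the IAO basis, at B3LYP-D3(BJ)/def2-SVP. For the new bonds, the saddle point has C1-C7 with a bond order of 0.34 at the transition state and C4-C9 with a bond order of 0.34. Around the ring, the same structure carries C5-C3 with a bond order of 1.38 and C1-C5 with a bond order of 1.47. The remaining two on our list are C3-C4 with a bond order of 1.50 and C7-C9 with a bond order of 1.53. The vibration across the saddle point adds a further view: C1-C7 makes up 48% of the stretching of the two forming bonds in the imaginary mode, and C4-C9 makes up 52% of the stretching of the two forming bonds in the imaginary mode. Now we ask how far the new bonds have come. C1-C7 has covered 35% of the way to its product bond order at the transition state, and C4-C9 has covered 34% of the way to its product bond order. The two forming bonds have made 35% of their change in bond order on average, and the comparison of the two bonds gives a synchronicity of 0.99 at the transition state. The blind forecast that the transition state would be central does not hold: the saddle point is early.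

How high is the climb, and where does the step end? Unless the sentence names something else, read every energy as free energy (low modes after Grimme, 1 atm) at ωB97M-V/def2-TZVP on geometries from B3LYP-D3(BJ)/def2-SVP in the gas phase and every barrier as measured from the minimum at the reactant end of the path. The whole step comes to a reaction energy of -34.6 kcal/mol at ωB97M-V/def2-TZVP//B3LYP-D3(BJ)/def2-SVP in the gas phase, in free energy (low modes after Grimme, 1 atm), between the minima at the two ends of the path. Putting a medium around the molecule is the next thing to try, and here the barrier, counted from the reactant at its lowest located minimum, moves by 0.1 kcal/mol on the way from the gas phase into the SMD (solvation model based on density) continuum model of acetonitrile, at B3LYP-D3(BJ)/def2-SVP, in electronic energy: the two values count as about the same. For the second medium on our board, the barrier, counted from the reactant at its lowest located minimum, moves by 0.3 kcal/mol on the way from the gas phase into the SMD (solvation model based on density) continuum model of toluene, at B3LYP-D3(BJ)/def2-SVP, in electronic energy: the two values count as about the same. The height of the saddle point itself comes last: keeping the structures of the saddle point and of the minima on both sides as B3LYP-D3(BJ)/def2-SVP gave them, the barrier in free energy (low modes after Grimme, 1 atm) above the minimum at the reactant end of the path in the gas phase is 19.3 kcal/mol at B3LYP-D3(BJ)/def2-SVP, 22.4 kcal/mol at B3LYP-D3(BJ)/def2-TZVP, 16.6 kcal/mol at PBE0-D3(BJ)/def2-SVP, 26.0 kcal/mol at ωB97X-D/def2-TZVP and 24.4 kcal/mol at ωB97M-V/def2-TZVP. The blind forecast of 31.0 kcal/mol for the barrier in free energy (low modes after Grimme, 1 atm) above the minimum at the reactant end of the path at ωB97M-V/def2-TZVP//B3LYP-D3(BJ)/def2-SVP in the gas phase was 6.6 kcal/mol too high.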